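`C[N:8]=[N+:9]=[N-:7].c1cc(C[C:2]#[CH:5])co1>>C[n:8]1[n:9][n:7][cH:5][c:2]1Cc1ccoc1`

`COC[N:8]=[N+:9]=[N-:7].c1cc(C[C:2]#[CH:5])co1>>COC[n:8]1[n:9][n:7][cH:5][c:2]1Cc1ccoc1`

The pair shown is made of two reactions of a single class: each time, from left to right as drawn, a 1,3-dipolar cycloaddition of an azide to an alkyne.

The single change between the two structures is the group on N8: a methyl group in the methyl member, a methoxymethyl group in the methoxymethyl member. On the left-hand side of each reaction stand two separate molecules: an azide, its three nitrogens linked in the sequence N8, N9, N7, and one alkyne common to both members. C5 of that alkyne carries a hydrogen; C2 carries a methylene group joined to a furan ring. On the right-hand side stands one molecule, a triazole whose five-membered ring runs N8, N9, N7, C5, C2, with the furan-bearing methylene group still on C2. The bonds N8-C2 and N7-C5 are new on the right-hand side. C2 and C5 stay bonded, now within the ring, and their triple bond is gone. The formal charges drawn on N9 and N7 are gone too. The varied group sits directly on N8, an atom that gains a bond: at the end of the azide chain on the left, on a ring nitrogen bonded to C2 on the right. In the methoxymethyl group, the carbon bonded to N8 carries the oxygen, and the oxygen carries the terminal methyl.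

The four reaction energies are electronic energies, computed for the gas phase; the four numbers rest on the structures optimised at B3LYP-D3(BJ)/def2-SVP; lower means further towards the negative; at 1.0 kcal/mol or less apart, two reaction energies are too close to call; a reaction energy is, for both members, the difference between the separate, relaxed molecules of the two sides, left-hand side subtracted from right-hand side.

At B3LYP-D3(BJ)/def2-SVP, -76.7 kcal/mol is computed as the reaction energy of the methyl member, -77.9 kcal/mol as that of the methoxymethyl member; the methoxymethyl member's reaction energy is the lower of the two, by 1.2 kcal/mol.

The methyl member has a reaction energy of -68.6 kcal/mol at B3LYP-D3(BJ)/def2-TZVP, the methoxymethyl member one of -69.1 kcal/mol, 0.5 kcal/mol from each other: no lower member is named.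

The difference, the methoxymethyl member's reaction energy less the methyl member's, is itself a reaction energy: that of a formal exchange, the methoxymethyl member's reaction run forwards and the methyl member's run backwards.

Between B3LYP-D3(BJ)/def2-SVP and B3LYP-D3(BJ)/def2-TZVP the shifts in reaction energy are +8.1 kcal/mol for the methyl member, +8.8 kcal/mol for the methoxymethyl member; that takes the difference from -1.2 kcal/mol to -0.5 kcal/mol: a change of 0.7 kcal/mol.

For this class the count runs over 697 pairs, which draw on 504 reactions: a pair's difference changes by a median of 0.5 kcal/mol, against 8.3 kcal/mol for a reaction energy alone, both as sizes; in eight pairs out of ten the change is 0.9 kcal/mol or less; a lower member is named at B3LYP-D3(BJ)/def2-SVP in 438 pairs; at B3LYP-D3(BJ)/def2-TZVP that member stays lower in 390, gives way in none, and the call is too close in 48; this pair is one of the pairs counted for the class.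

For a pair of the class that was not counted, estimate the difference at B3LYP-D3(BJ)/def2-TZVP by the one at B3LYP-D3(BJ)/def2-SVP; eight times out of ten the two lie within 0.9 kcal/mol; the ranking is kept in 390 of 438 ranked pairs; single reaction energies are shifted at least twice as much, 8.3 kcal/mol against 0.5 kcal/mol in the median; the counts compare one setting with the other and give no verdict on either level.

For this pair the rule is off by 0.7 kcal/mol, a miss within the 0.9 kcal/mol that covers eight pairs in ten; at B3LYP-D3(BJ)/def2-SVP the lower reaction energy belongs to the methoxymethyl member; at B3LYP-D3(BJ)/def2-TZVP the call is too close.

How often such an estimate holds was counted on some computed cases of the class; for further cases it may hold less often.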